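Nitro versus ethyl, one group changed. Start with the drawing of the nitro member: `O=[N+]([O-])/[CH:8]=[CH:9]/[CH:4]=[CH2:6].O=[N+]([O-])[C:1]#[C:3]C(F)(F)F>>O=[N+]([O-])[C@@H:8]1[CH:9]=[CH:4][CH2:6][C:3](C(F)(F)F)=[C:1]1[N+](=O)[O-]`. The alkyne `O=[N+]([O-])[C:1]#[C:3]C(F)(F)F` has a nitro group on C1 and a trifluoromethyl group on C3. The diene `[CH2:6]=[CH:4]/[CH:9]=[CH:8]/[N+](=O)[O-]` has its nitro group on C8, and its other end, C6, is a methylene end. C6-C3 forms and C8-C1 forms, so the product carries a six-membered ring. C4-C9 rises to a double bond in the drawn product, C1-C3 drops from a triple to a double bond, and C6-C4 and C9-C8 each drop to a single bond. Now the other member: `CC/[CH:8]=[CH:9]/[CH:4]=[CH2:6].O=[N+]([O-])[C:1]#[C:3]C(F)(F)F>>CC[C@@H:8]1[CH:9]=[CH:4][CH2:6][C:3](C(F)(F)F)=[C:1]1[N+](=O)[O-]`. Everything stays except the group on C8, an ethyl group there. The change sits right on an atom that takes a new bond. Its partner across that bond is C1, the alkyne carbon with the nitro group.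

From the structures alone, one would expect the diene to supply the electrons and the alkyne to take them. The forecaster reasoned that an ethyl group on C8 would help that demand a little as a weak donor. It thought a nitro group there would lower the diene's filled orbitals and withdraw density from the very carbon that must attack C1. Two acceptors facing each other across the forming C8-C1 bond should be a repulsive mismatch. The nitro diene should also give up conjugation as it bends toward the transition state. The forecaster concluded that the ethyl diene would have the lower barrier, and it guessed a size for the gap.

Unless something else is named, barriers are counted from the separated molecules and given in electronic energy, in the gas phase, at ωB97M-V/def2-TZVP//B3LYP-D3(BJ)/def2-SVP. The blind forecast that the ethyl member would have the lower barrier holds: the barrier in electronic energy above the separated molecules at ωB97M-V/def2-TZVP//B3LYP-D3(BJ)/def2-SVP in the gas phase for the nitro member, 13.8 kcal/mol, is higher than that for the ethyl member, 7.1 kcal/mol. As for the size of the gap, the blind forecast of 5.0 kcal/mol for the gap by which the ethyl member would lie below the other, both barriers taken in electronic energy above the separated molecules at ωB97M-V/def2-TZVP//B3LYP-D3(BJ)/def2-SVP in the gas phase, came out 1.7 kcal/mol too small, which counts as a hit. For these notes, the plain statement of the effect: the barrier in electronic energy above the separated molecules at ωB97M-V/def2-TZVP//B3LYP-D3(BJ)/def2-SVP in the gas phase of the nitro member lies 6.7 kcal/mol above that of the ethyl member.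

On to the two transition states. The group stands on C8. The bond to look at next is C8-C1. The bond orders are of Wiberg's kind, in the IAO basis and the charges are IAO charges, at B3LYP-D3(BJ)/def2-SVP. The share of its change in bond order that C8-C1 has made at the transition state of the ethyl member, 11%, is smaller than that at the transition state of the nitro member, 18%. Then the other forming bond, C6-C3, at the methylene end of the diene. At the transition state of the ethyl member, C6-C3 is further along than C8-C1. The two members are about the same in the share of its change in bond order that C6-C3 has made, the charge on C3 and the charge on C1, all at the transition state. At the methylene end itself, the charge on C6 at the transition state of the ethyl member, -0.26 e, is more negative than that at the transition state of the nitro member, -0.22 e. For the position along the path, the transition state is early in both members.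

At the end of the step, the reaction energy in electronic energy between the separate, relaxed molecules of the two sides at ωB97M-V/def2-TZVP//B3LYP-D3(BJ)/def2-SVP in the gas phase for the nitro member, -81.6 kcal/mol, is higher than that for the ethyl member, -86.9 kcal/mol. Last comes a second pair of barriers: the barrier in electronic energy above the separated molecules at B3LYP-D3(BJ)/def2-SVP in the gas phase for the ethyl member, -0.3 kcal/mol, is lower than that for the nitro member, 8.3 kcal/mol.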